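In `C[Se@@:4]([CH2:5][C:3](c1ccc(Cl)cc1)=[CH2:7])=[O:1]>>C[Se:4][O:1][CH2:7][C:3](c1ccc(Cl)cc1)=[CH2:5]` one bond has to be made and one has to be broken: C7-O1 forms, joining the oxygen on selenium to the end carbon of the alkene, and C5-Se4 breaks, cutting selenium from its methylene carbon. The starting material has a selenium atom, Se4, that carries three groups as drawn: a methyl group, the doubly bonded oxygen O1, and the methylene carbon C5. C5 leads on to C3, the middle carbon of a three-carbon allyl unit. C3 bears a phenyl ring with a chlorine at its para position, and it is double-bonded to C7, a methylene end. At the transition state the reacting atoms O1, Se4, C5, C3 and C7 form a ring of five atoms. Along the way C7-C3 drops to a single bond, C3-C5 rises to a double bond, and Se4-O1 drops to a single bond. In the product, C7 bears the oxygen, Se4 bears the methyl group and O1, and C5 is the new methylene end of the alkene.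

Of this reaction's class 33 reactions are computed by us and summarised on a card (the numbers of one class's reactions, counted together); each is, as drawn, a [2,3]-sigmatropic rearrangement of an allylic sulfoxide or selenoxide (the Mislow-Evans type); these reactions all start from allyl methyl selenoxide, or an allyl methyl selenoxide with a group on the middle carbon or an (E) group on the far end carbon of the allyl part. A barrier counts from the minimum at the reactant end of the path; all energies are electronic, at ωB97M-V/def2-TZVP//B3LYP-D3(BJ)/def2-SVP in the gas phase. The card's barriers have a median of 16.5 kcal/mol; eight of ten lie between 14.9 kcal/mol and 19.0 kcal/mol. The card's test on itself: each member is left out in turn and given the median of the others; the mean absolute error is 1.3 kcal/mol, and 82% of the estimates lie within two kcal/mol. This reaction's own estimate, made without it, is 16.6 kcal/mol. Computed, this reaction's barrier comes to 16.5 kcal/mol. Held against the range that eight in ten of the card's barriers fill, this barrier lies inside it. The estimate stands 0.1 kcal/mol too high, which is smaller than the 1.3 kcal/mol that the card errs by on the mean. At the saddle point, for C7-O1 eight of ten of the card's reactions have 2.06 Å to 2.15 Å, the card estimates 2.12 Å, and the calculation gives 2.10 Å; for C5-Se4 eight of ten of the card's reactions have 2.42 Å to 2.60 Å, the card estimates 2.51 Å, and the calculation gives 2.46 Å.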